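`C[Si](C)(C)[C:4]1=[C:3](C#N)[C@H:8]2O[C@@H:2]1[CH:6]=[CH:9]2>>C[Si](C)(C)[C:4]#[C:3]C#N.o1[cH:8][cH:9][cH:6][cH:2]1`

`COc1ccccc1[C:4]1=[C:3](C#N)[C@H:8]2O[C@@H:2]1[CH:6]=[CH:9]2>>COc1ccccc1[C:4]#[C:3]C#N.o1[cH:8][cH:9][cH:6][cH:2]1`

Read from left to right, both reactions drawn here are of one class: each is a retro-Diels-Alder loss of an alkyne from a 7-oxanorbornadiene to a furan.

What stays the same in both reactions is the bicyclic frame and the set of bonds that change in it. In the trimethylsilyl member and in the 2-methoxyphenyl member alike, an oxygen atom bridges C2 and C8, C6 and C9 share a carbon-carbon double bond, and C3 and C4 share another. C3 bears the cyano group and is bonded to C8, while C4 is bonded to C2. The two bonds that break are C8-C3 and C2-C4, and the drawing shows no new bond between atoms that were previously unconnected. C4-C3, a double bond in the reactant, is a triple bond in the alkyne. C8-C9 and C6-C2 rise to double bonds in the drawn furan, and C9-C6 drops to a single bond. The oxygen atom remains bonded to C2 and C8.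

The one group that is changed stands on C4, an atom that loses a bond. In the trimethylsilyl member, silicon is attached directly to C4. In the 2-methoxyphenyl member, a benzene ring is attached there, with its methoxy group on the ring carbon next to the point of attachment. Each reaction gives two products: furan, the same molecule in both, and an alkyne with the cyano group on C3 and the changed group on C4.

The geometries come from the gas phase for both media; a barrier means, for both members, the height above the reactant at its lowest located minimum; electronic energy and the level B3LYP-D3(BJ)/def2-SVP apply to every barrier here; which barrier is the lower is said only for gaps over 1.0 kcal/mol.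

In the gas phase, the trimethylsilyl member has a barrier of 26.6 kcal/mol and the 2-methoxyphenyl member one of 33.4 kcal/mol; between the two lies a gap of 6.8 kcal/mol, the trimethylsilyl member being the lower.

In a conductor-like polarizable continuum model of acetonitrile the calculation gives 26.4 kcal/mol for the trimethylsilyl member and 32.9 kcal/mol for the 2-methoxyphenyl member: the two lie 6.5 kcal/mol apart, and the trimethylsilyl member has the lower barrier.

The trimethylsilyl member's barrier moves by -0.2 kcal/mol from the gas phase to the conductor-like model of acetonitrile, the 2-methoxyphenyl member's by -0.5 kcal/mol: the gap (the 2-methoxyphenyl member's barrier less the trimethylsilyl member's) goes from +6.8 kcal/mol to +6.5 kcal/mol and so moves by 0.3 kcal/mol.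

With 202 pairs of 157 reactions of this class counted, the sizes of the moves have these medians: 0.2 kcal/mol for a barrier, 0.3 kcal/mol for a gap; for eight of ten gaps the move is 0.5 kcal/mol or less; where the gap is called in the gas phase, in 95 pairs, the order holds in the conductor-like model of acetonitrile in 90, turns in none and is too close to call in 5; this pair is among those counted.

As for a further pair of this class, the estimate of the gap in the conductor-like model of acetonitrile is the gap in the gas phase, to within 0.5 kcal/mol in eight cases of ten; a barrier's own median move, 0.2 kcal/mol, does not exceed a gap's 0.3 kcal/mol; what is counted is what the change of medium does to a pair's gap, not the error of the continuum model.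

This pair's gap moves by 0.3 kcal/mol, within the allowance of 0.5 kcal/mol; and the order stands: the lower barrier is the trimethylsilyl member's in the gas phase and in the conductor-like model of acetonitrile.

How often such an estimate holds was counted on some computed cases of the class; for further cases it may hold less often.

The gas-phase barriers are better taken from ωB97M-V/def2-TZVP, which on the same geometries gives 32.9 kcal/mol for the trimethylsilyl member and 40.5 kcal/mol for the 2-methoxyphenyl member.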